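How does the open chain on the left of this reaction become the ring on the right, `C/[N:1]=[C:9](O)/[C:3](N)=[CH:2]/C>>C[N:1]1[C:9](O)=[C:3](N)[CH:2]1C`, and how high is the barrier on the way?

Let us take the bonds one at a time. One bond has to be made, C2-N1, between the two ends of the chain. No bond has to be broken outright, and three bonds change their order. C3-C2 drops to a single bond, C9-N1 drops to a single bond, and C9-C3 rises to a double bond. Its class: steps of two public data sets, computed anew, in which bonds between the same elements form, break and change their order in the same pattern.

Now walk along the reactant from one end to the other. N1 carries a methyl group and is joined by a double bond to C9. C9 carries a hydroxyl group and is joined by a single bond to C3. C3 carries an amino group and is joined by a double bond to C2. C2, the other end of the chain, carries one hydrogen and a methyl group. The reacting atoms are thus a chain of four, N1, C9, C3 and C2, with two double bonds on either side of the single bond C9-C3.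

One molecule goes in and one comes out: nothing is added, nothing leaves, and each group stays on the atom that holds it. At the saddle point N1, C9, C3 and C2 form a ring of four atoms.

The product has a four-membered ring, closed by the new C2-N1 bond. Its one double bond is C9-C3, with the hydroxyl group and the amino group on those two carbons. N1 now bears three single bonds, and C2 now bears a hydrogen, a methyl group, C3 and N1.

Gas phase, electronic energies, barriers from the minimum at the reactant end of the path; the geometries come from B3LYP-D3(BJ)/def2-SVP. At M06-2X/def2-TZVP this step's barrier is 53.3 kcal/mol, at ωB97M-V/def2-TZVP 51.8 kcal/mol: a move by -1.5 kcal/mol. Its class, 261 steps computed alike, has a median of -1.6 kcal/mol for that change, with eight of ten from -2.2 kcal/mol to -1.2 kcal/mol: this step lies inside that span. In eight of ten or more of these steps the class's median, added to the barrier at M06-2X/def2-TZVP, gave the barrier at ωB97M-V/def2-TZVP to within 0.6 kcal/mol: on a next step of the class computed alike allow for that much. This step's own sum, 51.7 kcal/mol, misses its barrier at ωB97M-V/def2-TZVP by 0.1 kcal/mol: within the allowance; taken as it is, the barrier at M06-2X/def2-TZVP misses that at ωB97M-V/def2-TZVP by 1.5 kcal/mol; this step is itself among the 261 steps counted.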